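`CC[C:4]#[N+:8][N-:7]/[C:2](C)=[N:1]/C1CC1`

Groups before anything else. C4 carries an ethyl group and has a triple bond to N8, which bears the formal plus charge. N7 bears the formal minus charge and is singly bonded to C2. C2 carries a methyl group and has a double bond to N1, and N1 carries the cyclopropyl group. The chain runs C4, N8, N7, C2, N1, so joining its two ends gives a ring. The whole change, as drawn: `CC[C:4]#[N+:8][N-:7]/[C:2](C)=[N:1]/C1CC1>>CC[c:4]1[n:8][n:7][c:2](C)[n:1]1C1CC1`.

As drawn, from left to right, this step is a ring closure of an N-imidoyl nitrile imine to a 4H-1,2,4-triazole.

The product holds a five-membered ring of three nitrogen atoms and two carbon atoms. The ethyl group stays on C4, the methyl group stays on C2, and the cyclopropyl group stays on N1. The one new bond is C4-N1, which closes the ring. With the ring written in localized bonds, C4-N8 drops from a triple to a double bond, N7-C2 rises to a double bond and C2-N1 drops to a single bond. C2 is the atom shared by N7-C2 and C2-N1. N8 and N7 carry no formal charge in the product.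

Conventions for these notes: unless something else is named, barriers are counted from the minimum at the reactant end of the path and given in electronic energy, in the gas phase, at B3LYP-D3(BJ)/def2-SVP. Also, the bond orders are of Wiberg's kind, in the IAO basis.

The atoms to watch on the path are C4 and N1. The point at 2% of the stretch of the path in which the bonds change has an electronic energy at B3LYP-D3(BJ)/def2-SVP in the gas phase of 4.3 kcal/mol above the minimum at the reactant end of the path, with 2.62 Å for C4-N1 (bond order 0.12).

Where does the transition state lie? The transition state is reached at 15% of the stretch of the path in which the bonds change.

How high is the barrier? The calculation has a 4.7 kcal/mol barrier at B3LYP-D3(BJ)/def2-SVP in the gas phase, in electronic energy, above the minimum at the reactant end of the path. Right beside it stands a 3.4 kcal/mol barrier at ωB97M-V/def2-TZVP//B3LYP-D3(BJ)/def2-SVP in the gas phase, in electronic energy, above the minimum at the reactant end of the path.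

How much of the bond change has happened at the transition state? Judged by how far the bond change has come at the transition state, 11% (under 40% early, over 60% late), the transition state is early; the per cent of the stretch says where it lies on the way, which is another measure. The path has a single stage.

At what point of the stretch is C4-N1 midway through its change? C4-N1 reaches half of its change at 57% of the stretch of the path in which the bonds change.

Now C4 and N1 once more. The point at 77% of the stretch of the path in which the bonds change has an electronic energy at B3LYP-D3(BJ)/def2-SVP in the gas phase of 17.6 kcal/mol below the minimum at the reactant end of the path, with 1.74 Å for C4-N1 (bond order 0.87).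

The path goes on beyond the point at 77% of that stretch: the energy there is still 36.9 kcal/mol above the minimum at the product end of the path. For the whole step the calculation has a -54.5 kcal/mol reaction energy at B3LYP-D3(BJ)/def2-SVP in the gas phase, in electronic energy, between the minima at the two ends of the path. B3LYP-D3(BJ)/def2-SVP puts this step's reaction energy too high: on the same geometries ωB97M-V/def2-TZVP gives -62.5 kcal/mol.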